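Two molecules meet here, and each carries its groups right on or beside the reacting atoms: `C/[N+:8]([CH2-:3])=[CH:6]\C#N.CO[C:2]#[C:4]C>>CO[C:2]1=[C:4](C)[CH2:3][N:8](C)[C@@H:6]1C#N`. In the azomethine ylide `[CH2-:3]/[N+:8](C)=[CH:6]/C#N`, the central N8 bears a methyl group and a formal positive charge, and it is joined to two carbon ends. One end is C3, a methylene end with a formal negative charge. The other is C6, joined to N8 by a double bond and bearing one hydrogen and the cyano group. In the alkyne `C[C:4]#[C:2]OC`, C2 and C4 share a triple bond. C2 bears the methoxy group, and C4 bears a methyl group.

Which atoms of the two molecules become joined? The labels settle this. C6-C2 forms between the carbon with the cyano group and the carbon with the methoxy group. C3-C4 forms between the methylene end and the carbon with the methyl group. Two bonds form in this step, none breaks as drawn, and every atom of both molecules stays in the product.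

What does the product look like? In `CO[C:2]1=[C:4](C)[CH2:3][N:8](C)[C@@H:6]1C#N`, a ring of five atoms runs C2, C4, C3, N8, C6 and back to C2. The two ring atoms beside N8 are C3 and C6, the two ends of the ylide, and the other two ring atoms are C2 and C4, the two carbons of the alkyne. C2-C4 is a double bond here, with the methoxy group on C2 and the methyl group on C4. N8 keeps its methyl group and now has three single bonds. The formal charges on N8 and C3 are absent from the product. C6 bears the cyano group and one hydrogen, and it is a stereocentre as drawn.

How high is the barrier of this step?

Each number in a solvent rests on single points at the gas-phase geometries, in electronic energy at B3LYP-D3(BJ)/def2-SVP, and is set against the gas phase; the barrier is counted from the complex of the two partners; up to 0.5 kcal/mol counts as about the same. For this step the calculation finds a barrier of 10.2 kcal/mol in the gas phase. In acetonitrile the conductor-like model leaves the barrier unchanged to the tenth of a kcal/mol and SMD raises it by 0.1 kcal/mol: both count as about the same as in the gas phase. In toluene the conductor-like model leaves the barrier unchanged to the tenth of a kcal/mol and SMD raises it by 0.1 kcal/mol: both count as about the same as in the gas phase. Acetonitrile and toluene leave the barrier about where the other does, 0.0 kcal/mol apart, both in the conductor-like model.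

By charge is meant the IAO charge. The labelled atoms are, as drawn, C3, N8 and C6 of the azomethine ylide and C2 and C4 of the alkyne; at them C6-C2 and C3-C4 form, and C2-C4 drops to a double bond. Signs aside, the labelled atoms bear 0.18 e less charge at the transition state than at the reactant end of the path. Take 100 steps computed alike whose labelled atoms bear over 0.10 e less charge, signs aside, at the transition state: acetonitrile in the conductor-like model lowers the barrier in 31 of them, leaves it about the same in 36 and raises it in 33; this step is among the 36 with about the same barrier; in SMD acetonitrile leaves this step's barrier about the same.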